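`C[C:7]#[C:4][CH2:1][CH2:5][CH2:8]C`

Three bonds carry this fragmentation. C7-H8 forms, C8-H8 breaks, and C5-C1 breaks. Around them, C8-C5 rises to a double bond, C1-C4 rises to a double bond, and C4-C7 drops to a double bond. The six reacting atoms close a ring at the transition state, and the hydrogen H8 travels across it from C8 to the alkyne carbon C7. Out come an alkene and an allene.

The methyl member is `C[C:7]#[C:4][CH2:1][CH2:5][CH2:8]C>>C[CH:8]=[CH2:5].C[CH:7]=[C:4]=[CH2:1]`. The hydrogen member is `C[C:7]#[C:4][CH2:1][CH2:5][CH3:8]>>[CH2:8]=[CH2:5].C[CH:7]=[C:4]=[CH2:1]`. The allene fragment is the same molecule in both. The one change is the group on C8, a methyl group or a hydrogen. C8 is itself a reacting atom. It gives up H8 and becomes one end of the new alkene.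

What does that extra methyl group do to the height of the barrier? Does it change how far the hydrogen has travelled at the top, or how far the carbon chain has come apart? Where does the step end in each case?

The barrier is the place to start, and a word on conventions is needed: what follows is electronic energy at ωB97M-V/def2-TZVP on geometries from B3LYP-D3(BJ)/def2-SVP in the gas phase wherever nothing else is named, with each barrier counted from the minimum at the reactant end of the path. At this level of theory, the barrier of the methyl member and that of the hydrogen member lie 0.3 kcal/mol apart, which counts as about the same.

Now the transition states, with one more convention: the bond orders are of Wiberg's kind, in the IAO basis, at B3LYP-D3(BJ)/def2-SVP. The group stands on C8. C8-H8 is the bond to ask about at the outset, and its partner in the hydrogen transfer is C7-H8. For the methyl member the calculation gives that C8-H8 has made 61% of its change in bond order at the transition state of the methyl member, and C7-H8 has made 58% of its change in bond order. As a pair, C8-H8 and C7-H8 are about equally far along at the transition state of the methyl member. The carbon-carbon cleavage comes next, and here C5-C1 has made 52% of its change in bond order at the transition state of the methyl member.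

Turning to the hydrogen member, the model finds that C8-H8 has made 60% of its change in bond order at the transition state of the hydrogen member, and C7-H8 has made 57% of its change in bond order. Again as a pair, C8-H8 and C7-H8 are about equally far along at the transition state of the hydrogen member. For the chain, C5-C1 has made 55% of its change in bond order at the transition state of the hydrogen member, and at the transition state of the hydrogen member, C7-H8 and C5-C1 are about equally far along.

How do the distances look? In the methyl member, C8-H8 at the transition state of the methyl member, 1.48 Å, is longer than C7-H8, 1.28 Å. Setting the two reactions side by side, this level gives that the two members are about the same in the C7-H8 distance, the C8-H8 distance, the C5-C1 distance, the share of its change in bond order that C7-H8 has made, the share of its change in bond order that C8-H8 has made and the share of its change in bond order that C5-C1 has made, all at the transition state. On where the top of the path lies, the transition state is central in both members.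

That leaves the end of the step, where the alkene fragment carries the varied group. By this calculation, the reaction energy in electronic energy between the minima at the two ends of the path at ωB97M-V/def2-TZVP//B3LYP-D3(BJ)/def2-SVP in the gas phase for the hydrogen member, 27.9 kcal/mol, is higher than that for the methyl member, 24.0 kcal/mol.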